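In `C/[CH:4]=[N:8]\[CH:7]=[CH:5]/N>>C[CH:4]1[N:8]=[CH:7][CH:5]1N` one new bond has to be made, C5-C4, and no bond is broken outright. Three bonds of the chain change their order instead: C7-C5 drops to a single bond, C4-N8 drops to a single bond, and C7-N8 rises to a double bond. The reactant `C/[CH:4]=[N:8]\[CH:7]=[CH:5]/N` is an open chain: a methyl group stands on C4, C4 is doubly bonded to N8, N8 is singly bonded to C7, C7 is doubly bonded to C5, and an amino group stands on C5. The product `C[CH:4]1[N:8]=[CH:7][CH:5]1N` is a ring of four atoms, C4, N8, C7 and C5 in that order, closed by C5-C4. Its one double bond lies between C7 and N8, the methyl group remains on C4, and the amino group remains on C5. Neither structure carries a formal charge, and no hydrogen changes its place. The two ends of the new bond, C4 and C5, are the two ends of the backbone C4, N8, C7, C5 in the reactant. At the transition state the reacting atoms C4, N8, C7 and C5 form a ring of four atoms. Along the way from the open chain to the ring, the path has a single stage.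

What follows is electronic energy at B3LYP-D3(BJ)/def2-SVP in the gas phase wherever nothing else is named, with each barrier counted from the minimum at the reactant end of the path. Here by bond order is meant the Wiberg bond order in the IAO basis. The bond to watch along the path is C5-C4, the new link between C4 and C5, the two atoms that carry the methyl and amino groups. 25% into the stretch of the path in which the bonds change, the electronic energy at B3LYP-D3(BJ)/def2-SVP in the gas phase stands at 49.4 kcal/mol above the minimum at the reactant end of the path; C5-C4 is 2.40 Å long (bond order 0.27). Where does the transition state lie? The transition state lies at 45% of the stretch of the path in which the bonds change. What is its position between the two ends? Judged by how far the bond changes have come, the transition state is central. At what point of the stretch has C5-C4 reached half of its change? C5-C4 reaches half of its change at 45% of the stretch of the path in which the bonds change. How high is the saddle point? The climb comes out as a barrier of 55.0 kcal/mol in electronic energy above the minimum at the reactant end of the path at B3LYP-D3(BJ)/def2-SVP in the gas phase, and beside it stands a barrier of 55.7 kcal/mol in electronic energy above the minimum at the reactant end of the path at ωB97M-V/def2-TZVP//B3LYP-D3(BJ)/def2-SVP in the gas phase. Again the bond to read is C5-C4. 77% into the stretch of the path in which the bonds change, the electronic energy at B3LYP-D3(BJ)/def2-SVP in the gas phase stands at 41.0 kcal/mol above the minimum at the reactant end of the path; C5-C4 is 1.97 Å long (bond order 0.79). At 77% of that stretch the path is not yet at its end: the energy there lies 28.6 kcal/mol above the minimum at the product end of the path. The calculation gives a 12.4 kcal/mol reaction energy in electronic energy between the minima at the two ends of the path at B3LYP-D3(BJ)/def2-SVP in the gas phase.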